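In `[CH:2]#[N+:3][S-:4].CC[C:5](C(C)(C)C)=[O:6]>>CC[C@@:5]1(C(C)(C)C)[CH:2]=[N:3][S:4][O:6]1` two bonds have to be made, C2-C5 and S4-O6, and you can read both straight off the drawing. Nothing has to break outright. Two drawn bonds change their order: C2-N3 is triple on the left and double on the right, and C5-O6 drops to a single bond.

Look at the left side with me. One partner is a chain of three atoms. C2 carries one hydrogen and is triply bonded to N3, N3 bears the formal plus charge, and S4 at the other end of the chain bears the formal minus charge. In the other partner, C5 carries an ethyl group and a tert-butyl group and is double-bonded to O6. Joining C2 to C5 and S4 to O6 ties the ends of the chain to the two atoms of the carbonyl group, so a ring closes.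

The product on the right holds a five-membered ring. Count it round with me: C5, C2, N3, S4, O6, and back to C5. C2 keeps its hydrogen, N3 and S4 carry no formal charge any more, and C5 now holds the ethyl group, the tert-butyl group, O6 and C2 by single bonds.

As drawn, from left to right, this step is a 1,3-dipolar cycloaddition of a nitrile sulfide to a carbonyl group. This way round is computed here as a rival to the other one; whether partners of these two kinds take it in an experiment is not said here.

Two terms need fixing before you walk the path. For the energies, barriers are counted from the complex of the two partners; unless something else is named they are given in electronic energy, in the gas phase, at B3LYP-D3(BJ)/def2-SVP. For the bonds, bond orders are Wiberg bond orders in the IAO basis.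

Now start from the reactant end, with your eye on C2 and C5 and on S4 and O6. 2% into the stretch of the path in which the bonds change, the electronic energy at B3LYP-D3(BJ)/def2-SVP in the gas phase stands at 10.9 kcal/mol above the complex of the two partners; C2-C5 is 2.55 Å long (bond order 0.06), S4-O6 is 2.73 Å long (0.04).

Where does the transition state that joins C2 to C5 and S4 to O6 lie? The transition state comes at 42% of the stretch of the path in which the bonds change. Judged by how far the bond changes have come at the transition state, 38% on average (under 40% early, over 60% late), the transition state is early; the per cent of the stretch says where it lies on the way, which is another measure.

And how high is the saddle point on the way to C2-C5 and S4-O6? The calculation gives a barrier in electronic energy above the complex of the two partners at B3LYP-D3(BJ)/def2-SVP in the gas phase that comes to 21.3 kcal/mol. Beside it stands a barrier in electronic energy above the complex of the two partners at ωB97M-V/def2-TZVP//B3LYP-D3(BJ)/def2-SVP in the gas phase that comes to 24.3 kcal/mol. The path has a single stage.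

Now go on to the close of the stretch and read C2-C5 and S4-O6 once more, the two bonds that tie the ring together. 100% into the stretch of the path in which the bonds change, the electronic energy at B3LYP-D3(BJ)/def2-SVP in the gas phase stands at 1.6 kcal/mol below the complex of the two partners; C2-C5 is 1.54 Å long (bond order 0.95), S4-O6 is 1.92 Å long (0.77). The point at 100% of that stretch is not the path's end: its energy stands 7.2 kcal/mol above the minimum at the product end of the path. The step comes out with a -8.8 kcal/mol reaction energy in electronic energy between the minima at the two ends of the path at B3LYP-D3(BJ)/def2-SVP in the gas phase. On the same geometries the more reliable ωB97M-V/def2-TZVP gives this step a reaction energy of -21.0 kcal/mol.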